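I start at the reactant end, with every bond still as drawn. One partner is `O=[C:3]=[CH:5]F`. In it C3 carries the oxygen and is doubly bonded to C5, and C5 carries the fluorine and a hydrogen. The other partner is `C[C:7]1=[CH:1]C1`, a three-membered ring. Its double bond runs between C7, which bears the methyl group, and C1, which bears a hydrogen. The third ring atom is a methylene group.

Now the product, `C[C@:7]12C[C@H:1]1[C:3](=O)[C@@H:5]2F`. I read it atom by atom. C7 is joined to C5. C1 is joined to C3. C3 keeps its oxygen, C5 keeps its fluorine. So two bonds form: C5-C7 forms, and C3-C1 forms. C5-C3 drops to a single bond. C1-C7 drops to a single bond. The atoms C1, C3, C5 and C7 make up a new four-membered ring, and it shares the edge C1-C7 with the old three-membered ring. That is the bookkeeping. I commit to it and move on.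

What is open? Where do the four reacting atoms stand when the bond changes set in? How high is the barrier? Where on the path does the transition state lie? Do the two new bonds change together or one after the other? And how do things stand at the product end?

I need conventions before any number. On the bonds, bond orders are Wiberg bond orders in the IAO basis. On the energies, energies are given in electronic energy at B3LYP-D3(BJ)/def2-SVP in the gas phase, unless something else is named, and a barrier is counted from the complex of the two partners.

I step onto the path at its reactant side and look at the two gaps that have to close, the one between C5 and C7 and the one between C3 and C1. In the calculation, 1% into the stretch of the path in which the bonds change, the electronic energy at B3LYP-D3(BJ)/def2-SVP in the gas phase stands at 3.1 kcal/mol above the complex of the two partners; C5-C7 is 2.91 Å long (bond order 0.03), C3-C1 is 2.42 Å long (0.10).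

Next I look for the top. For the climb the calculation finds a 7.2 kcal/mol barrier in electronic energy above the complex of the two partners at B3LYP-D3(BJ)/def2-SVP in the gas phase. A second energy on the same geometry comes out as a 9.8 kcal/mol barrier in electronic energy above the complex of the two partners at ωB97M-V/def2-TZVP//B3LYP-D3(BJ)/def2-SVP in the gas phase.

Where is that top along the way? By the computed path, the transition state lies at 20% of the stretch of the path in which the bonds change.

Now the sequence of the two new bonds. I have two gaps and one saddle point, and I want to know how the closing is shared out between them. As for the sequence, along the path C3-C1 changes before C5-C7.

What remains is the far end. There I look at the same two contacts again, now as edges of the four-membered ring, and at the energy beside them. At the product side, 100% into the stretch of the path in which the bonds change, the electronic energy at B3LYP-D3(BJ)/def2-SVP in the gas phase stands at 35.6 kcal/mol below the complex of the two partners; C5-C7 is 1.70 Å long (bond order 0.86), C3-C1 is 1.48 Å long (1.02).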